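`COc1ccc(/[N:9]=[CH:7]/[CH:2]=[C:4](C)[CH3:8])cc1>>COc1ccc([NH:9]/[CH:7]=[CH:2]\[C:4](C)=[CH2:8])cc1`

`C[C:4]([CH3:8])=[CH:2]/[CH:7]=[N:9]/C1CC1>>C[C:4](=[CH2:8])/[CH:2]=[CH:7]\[NH:9]C1CC1`

Taken from left to right as drawn, each of the two reactions is a [1,5] sigmatropic shift of hydrogen from a methyl group, cis to the imine carbon and facing the lone pair of nitrogen, to the nitrogen of a 1-azadiene, giving a dienamine.

The single change between the two structures is the group on N9: the 4-methoxyphenyl member carries a benzene ring with a methoxy group, and the cyclopropyl member carries a three-membered carbon ring. On the left-hand side of each reaction stands the imine, with N9 doubly bonded to C7, C2 doubly bonded to C4, and H8 on the methyl carbon C8. On the right-hand side stands the dienamine, with the former H8 on N9 and C8 as a methylene end on C4. The two reactions are the same in their bond changes. H8-N9 forms and H8-C8 breaks. C7-N9 drops to a single bond, and so does C4-C2. C2-C7 rises to a double bond, and so does C8-C4. The changed group sits directly on N9, an atom whose bonds change, and one ring carbon of the group makes that attachment on both sides. N9 bears this group and a double bond to C7 on the left-hand side; on the right-hand side it bears the group, H8 and a single bond to C7. In the 4-methoxyphenyl member the methoxy group stands further off, on the ring carbon opposite the attachment to N9.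

Only the kind of energy changes; level and medium stay B3LYP-D3(BJ)/def2-SVP and the gas phase; lower means further towards the negative; at 1.0 kcal/mol or less apart, two reaction energies are too close to call; reactants and products keep the structures optimised at B3LYP-D3(BJ)/def2-SVP, where their harmonic frequencies are computed as well; a reaction energy is, for both members, the difference between the reactant and the product, each at its lowest located minimum, left-hand side subtracted from right-hand side; each free energy is that of ideal gases at 1 atm and 298.15 K. In electronic energy the reaction energy of the 4-methoxyphenyl member is 2.7 kcal/mol and that of the cyclopropyl member 6.0 kcal/mol: a difference of 3.3 kcal/mol, and the 4-methoxyphenyl member lies lower. In free energy the 4-methoxyphenyl member shows a reaction energy of 3.8 kcal/mol, the cyclopropyl member one of 6.9 kcal/mol; the 4-methoxyphenyl member's reaction energy is the lower of the two, by 3.1 kcal/mol. The difference, the cyclopropyl member's reaction energy less the 4-methoxyphenyl member's, is what a formal exchange would cost or give: the cyclopropyl member's reaction forwards together with the 4-methoxyphenyl member's backwards. From electronic energy to free energy, +1.1 kcal/mol is the shift of the 4-methoxyphenyl member's reaction energy and +0.9 kcal/mol that of the cyclopropyl member's; the difference was +3.3 kcal/mol and becomes +3.1 kcal/mol: a change of 0.2 kcal/mol. For this class the count runs over 146 pairs, which draw on 120 reactions: a pair's difference changes by a median of 0.5 kcal/mol, against 1.1 kcal/mol for a reaction energy alone, both as sizes; in eight pairs out of ten the change is 0.9 kcal/mol or less; a lower member is named in electronic energy in 95 pairs; in free energy that member stays lower in 80, gives way in none, and the call is too close in 15; the pairs counted for the class include this pair. In the case of one more pair from this class, take the difference as it stands in electronic energy and use that value in free energy: eight pairs out of ten stay within 0.9 kcal/mol; of the 95 ranked pairs the ranking survives in 80; a difference changes by 0.5 kcal/mol in the median, a reaction energy on its own shifts by 1.1 kcal/mol: at least twice as much; whether the harmonic treatment is right in itself, these counts do not say. For this pair the rule is off by 0.2 kcal/mol, a miss within the 0.9 kcal/mol that covers eight pairs in ten; and the 4-methoxyphenyl member keeps the lower reaction energy from electronic energy to free energy.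

How often such an estimate holds was counted on some computed cases of the class; for further cases it may hold less often.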